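The question is how high the barrier is for the step `C/[CH:1]=[CH:9]\[CH:6]=[CH2:7].C/[N:3]=[CH:4]/C1CC1>>C[C@H:1]1[CH:9]=[CH:6][CH2:7][C@@H:4](C2CC2)[N:3]1C`, how long the forming bonds C7-C4 and C1-N3 are at its transition state, and where that transition state lies on the path.

On seeing the structures the forecaster thought that the imine had no electron-withdrawing activation on nitrogen and no catalyst to help it. It reasoned that the orbital gap between diene and imine would be large. The barrier should then stand above that of an ordinary carbon-only cycloaddition of a simple diene with an activated alkene. The forecaster argued that the methyl group on C1 would press against the inner hydrogen on C7 in the reactive form of the diene and that this should raise the barrier further. The forecaster concluded with one figure for the barrier.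

For the geometry, the forecaster judged C4 to be the electron-poor end of the imine and C7 to be an unhindered end of the diene. It expected the C7-C4 bond to be the more advanced one. The forecaster reasoned that the electron-rich N3 would have to approach the methyl-bearing C1 and that C1-N3 would lag at a noticeably greater length. Both forming bonds should still be stretched relative to their final values and the pi bonds should have only partly rearranged. The forecaster concluded that the transition state would sit between the two limits as a central one.

The step drawn here, read from left to right, is a hetero-Diels-Alder reaction of a diene with a heterodienophile.

Partner A is `[CH2:7]=[CH:6]/[CH:9]=[CH:1]\C`, which bears C1, C6, C7 and C9, and partner B is `C/[N:3]=[CH:4]/C1CC1`, which bears N3 and C4. The drawn structures settle what has to change. C7 and C4 are both carbons, so C7-C4 closes as a new carbon-carbon bond, and C1-N3 closes as a new carbon-nitrogen bond. C6-C9 rises to a double bond, while C7-C6, C9-C1 and C4-N3 each drop to a single bond. The product is a six-membered ring that carries a methyl group on C1, a cyclopropyl group on C4 and a methyl group on N3.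

For the energies, unless something else is named, barriers are counted from the separated molecules and given in electronic energy with zero-point energy, in the gas phase, at ωB97M-V/def2-TZVP//B3LYP-D3(BJ)/def2-SVP. Between the two partners a HOMO can meet a LUMO in two ways. The gap from the HOMO of partner B to the LUMO of partner A at B3LYP-D3(BJ)/def2-SVP, 5.9 eV, is smaller than the gap from the HOMO of partner A to the LUMO of partner B at B3LYP-D3(BJ)/def2-SVP, 6.3 eV. Computed over the two sides of the drawn step, the balance is a reaction energy that comes to -26.6 kcal/mol in electronic energy with zero-point energy between the separate, relaxed molecules of the two sides at ωB97M-V/def2-TZVP//B3LYP-D3(BJ)/def2-SVP in the gas phase. For the climb to the transition state, the calculation yields a barrier that comes to 31.8 kcal/mol in electronic energy with zero-point energy above the separated molecules at ωB97M-V/def2-TZVP//B3LYP-D3(BJ)/def2-SVP in the gas phase. The blind forecast of 28.0 kcal/mol for the barrier in electronic energy with zero-point energy above the separated molecules at ωB97M-V/def2-TZVP//B3LYP-D3(BJ)/def2-SVP in the gas phase turned out 3.8 kcal/mol too low.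

The geometry comes next. In the exo arrangement the reacting atoms form a ring of six atoms, and the optimised saddle point has a single imaginary frequency of 489i cm-1. The same structure has C7-C4 at 2.58 Å at the transition state. The forecast of 2.20 Å for C7-C4 turned out 0.38 Å too short. For the carbon-nitrogen bond, the optimised structure has C1-N3 at 1.86 Å. The forecast of 2.45 Å for C1-N3 turned out 0.59 Å too long. The path closes with C7-C4 at 1.53 Å at the product end of the path and C1-N3 at 1.47 Å.

How far the bonds have come is a matter of bond orders. The charges are IAO charges and the bond orders are of Wiberg's kind, in the IAO basis, at B3LYP-D3(BJ)/def2-SVP. The two forming bonds show C7-C4 with a bond order of 0.24 at the transition state and C1-N3 with a bond order of 0.53. Along the diene chain stand C6-C9 with a bond order of 1.38, C7-C6 with a bond order of 1.58 and C9-C1 with a bond order of 1.30. Within partner B the calculation has C4-N3 with a bond order of 1.54. The pair of forming bonds has a synchronicity of 0.61 at the transition state. Along the path the bonds change in one stage, and along the path C7-C4 lags behind C1-N3. C7-C4 makes up 17% of the stretching of the two forming bonds in the imaginary mode, and C1-N3 makes up 83% of the stretching of the two forming bonds in the imaginary mode. C7-C4 has covered 24% of the way to its product bond order at the transition state, and C1-N3 has covered 54% of the way to its product bond order. The two forming bonds have made 39% of their change in bond order on average. The blind forecast that the transition state would be central does not hold: this is an early transition state.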